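Let us start with what is drawn. The diene `CO[C:6]1=[CH:2][CH:1]=[CH:3]C1` is a five-membered ring. Its diene carbons run C6, C2, C1, C3, a methoxy group sits on the end carbon C6, and a ring methylene joins C6 to C3. The partner `[CH:8]#[C:4]C#N` is an alkyne: C4 carries the cyano group and C8 carries a hydrogen. In the product `CO[C@:6]12[CH:2]=[CH:1][C@H:3](C1)[C:4](C#N)=[CH:8]2` C6-C8 forms and C3-C4 forms. C2-C1 rises to a double bond, C6-C2 and C1-C3 drop to single bonds, and C4-C8 drops from a triple to a double bond. The reacting atoms close a ring of six atoms at the saddle point.

How high is the climb, judged from the structures alone? The forecaster reasoned that the oxygen lone pair of the methoxy group would polarise the diene and make it nucleophilic. It reasoned that the cyano group would turn the alkyne into a strong acceptor, with the greater acceptor weight expected on the remote carbon. The forecaster mistook this pairing of ends for the electronically matched one, which would instead join C3 to C8, and on that premise judged that the barrier should lie below that of the unsubstituted parent pair. It thought that a ring diene already fixed in the cisoid shape would have to distort little on the way up. For the reaction energy, the forecaster argued that two pi bonds would be exchanged for two sigma bonds, and that the two substituents should change this only slightly.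

Now we need a convention: what follows is electronic energy at ωB97M-V/def2-TZVP on geometries from B3LYP-D3(BJ)/def2-SVP in the gas phase wherever nothing else is named, with each barrier counted from the separated molecules. For our saddle point the calculation gives a barrier in electronic energy above the separated molecules at ωB97M-V/def2-TZVP//B3LYP-D3(BJ)/def2-SVP in the gas phase that comes to 15.9 kcal/mol. The blind forecast of 15.0 kcal/mol for the barrier in electronic energy above the separated molecules at ωB97M-V/def2-TZVP//B3LYP-D3(BJ)/def2-SVP in the gas phase came out 0.9 kcal/mol too low, which counts as a hit. On the product side we find a -36.8 kcal/mol reaction energy in electronic energy between the separate, relaxed molecules of the two sides at ωB97M-V/def2-TZVP//B3LYP-D3(BJ)/def2-SVP in the gas phase. As for that energy, the blind forecast of -38.0 kcal/mol for the reaction energy in electronic energy between the separate, relaxed molecules of the two sides at ωB97M-V/def2-TZVP//B3LYP-D3(BJ)/def2-SVP in the gas phase came out 1.2 kcal/mol too low, which counts as a hit.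

From where do we count? The two partners form a complex on their way in, and with that as zero we have a barrier in electronic energy above the complex of the two partners at ωB97M-V/def2-TZVP//B3LYP-D3(BJ)/def2-SVP in the gas phase that comes to 19.4 kcal/mol. At the level of the geometries, counted from the complex of the two partners the barrier in electronic energy at B3LYP-D3(BJ)/def2-SVP in the gas phase is 4.8 kcal/mol higher than counted from the separated molecules. One caution: in a basis of this size each partner borrows the other's basis functions once the two are close, which lowers the complex and the transition state by a few kcal/mol against the separated molecules (basis-set superposition).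

Next we keep the geometries and change the level: keeping the structures of the saddle point and of the minima on both sides as B3LYP-D3(BJ)/def2-SVP gave them, the barrier in electronic energy above the separated molecules in the gas phase is 11.2 kcal/mol at B3LYP-D3(BJ)/def2-SVP, 13.0 kcal/mol at M06-2X/6-31G(d), 10.2 kcal/mol at PBE0-D3(BJ)/def2-TZVP, 16.6 kcal/mol at ωB97X-D/6-311+G(d,p) and 15.9 kcal/mol at ωB97M-V/def2-TZVP. Against the geometry's own level, going from B3LYP-D3(BJ)/def2-SVP to M06-2X/6-31G(d)//B3LYP-D3(BJ)/def2-SVP, in electronic energy in the gas phase, raises the barrier, counted from the separated molecules, by 1.8 kcal/mol. Then, going from B3LYP-D3(BJ)/def2-SVP to PBE0-D3(BJ)/def2-TZVP//B3LYP-D3(BJ)/def2-SVP, in electronic energy in the gas phase, moves the barrier, counted from the separated molecules, by 0.9 kcal/mol, which counts as about the same. And going from B3LYP-D3(BJ)/def2-SVP to ωB97X-D/6-311+G(d,p)//B3LYP-D3(BJ)/def2-SVP, in electronic energy in the gas phase, raises the barrier, counted from the separated molecules, by 5.4 kcal/mol.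

The medium comes at the end. For acetonitrile, going from the gas phase to the SMD (solvation model based on density) continuum model of acetonitrile at B3LYP-D3(BJ)/def2-SVP, in electronic energy, moves the barrier, counted from the separated molecules, by 0.5 kcal/mol, which counts as about the same. For toluene, going from the gas phase to the SMD (solvation model based on density) continuum model of toluene at B3LYP-D3(BJ)/def2-SVP, in electronic energy, moves the barrier, counted from the separated molecules, by 0.2 kcal/mol, which counts as about the same.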